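In `O=[C:5]1[CH2:1][CH2:3][C@@H:4]1c1ncco1>>O=[C:5]=[CH2:1].c1coc([CH:4]=[CH2:3])n1`, C1-C3 breaks and C4-C5 breaks, and no bond forms between atoms that were apart. C1-C5 rises to a double bond, and C3-C4 rises to a double bond. The starting material is a cyclobutanone: a four-membered carbon ring made of C5, C1, C3 and C4, with the carbonyl at C5 and an oxazole ring on C4. The oxazole is joined through the carbon that lies between its nitrogen and its oxygen. Walk round the ring and you meet C5, C1, C3, C4 and then C5 again, so the two bonds that break lie opposite each other, and the two that stay lie opposite each other as well. Cut across the ring that way and two fragments fall out. One fragment is C1 and C5 with the carbonyl oxygen: C1 keeps its two hydrogens, C5 keeps its oxygen, and the result is ketene, `C=C=O`. The other fragment is C3 and C4 with the oxazole still attached: C3 keeps its two hydrogens, C4 keeps its hydrogen and its ring, and the result is the vinyl oxazole `[CH2:3]=[CH:4]c1ncco1`. No hydrogen changes place, and the oxazole ring stays as drawn on both sides of the arrow. C4 is a stereocentre in the cyclobutanone and has stopped being one in the vinyl oxazole, so the drawn stereochemistry is gone from the products. One molecule goes in and two come out. The practical question is the cost: how high is the pass between the four-membered ring and the two fragments?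

No structure was relaxed in a solvent: each number there rests on single points at the gas-phase geometries and is set against the gas phase; energies are electronic, at B3LYP-D3(BJ)/def2-SVP, the barrier counted from the minimum at the reactant end of the path; 0.5 kcal/mol or less counts as about the same. The calculation gives a barrier of 49.1 kcal/mol in the gas phase for this cleavage. For acetonitrile, the conductor-like model raises the barrier by 0.3 kcal/mol; SMD raises it by 1.6 kcal/mol: the first counts as about the same as in the gas phase. For toluene, the conductor-like model raises the barrier by 0.2 kcal/mol; SMD raises it by 1.4 kcal/mol: the first counts as about the same as in the gas phase. In the conductor-like model the barrier comes out about the same in acetonitrile and in toluene: 0.1 kcal/mol apart. The charges are IAO charges. The labelled atoms are the four ring carbons C1, C3, C4 and C5 of the cyclobutanone as drawn: C1-C3 breaks, C4-C5 breaks, C1-C5 rises to a double bond and C3-C4 rises to a double bond. The labelled atoms bear about as much charge, whatever its sign, at the transition state as at the reactant end of the path. Take 100 steps computed alike whose labelled atoms bear about as much charge, signs aside, at the transition state: acetonitrile in the conductor-like model lowers the barrier in 51 of them, leaves it about the same in 33 and raises it in 16; this step is among the 33 with about the same barrier; in SMD acetonitrile raises this step's barrier.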